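`O=[C:5]1[CH2:6][C@H:2](c2ccoc2)[O:4]1`

A furan ring sits on C2 of `O=[C:5]1[CH2:6][C@H:2](c2ccoc2)[O:4]1`, bound through the furan carbon beta to the furan oxygen; C2 also bears one hydrogen and is the stereocentre of the molecule as drawn. Next to C2 stand the two other neighbours in the four-membered ring: O4, the ring oxygen, and C6, a methylene carbon with two hydrogens. C5 closes the ring between C6 and O4 and carries the exocyclic carbonyl oxygen. The reaction as drawn is `O=[C:5]1[CH2:6][C@H:2](c2ccoc2)[O:4]1>>O=[C:5]=[CH2:6].c1cc([CH:2]=[O:4])co1`. As drawn, from left to right, this step is a [2+2] cycloreversion of a beta-lactone to a ketene and a carbonyl compound.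

Two ring bonds break, and they lie on opposite sides of the ring: C6-C2 joins the methylene carbon to the furan-bearing carbon, and O4-C5 joins the ring oxygen to the carbonyl carbon. The furan ring and the bond from C5 to its exocyclic oxygen are untouched by the change, and so is the bond that links the furan ring to C2. The other two ring bonds persist. C6-C5 rises to a double bond, which gives the ketene `O=[C:5]=[CH2:6]`, where C5 now bears two double bonds, one to C6 and one to its oxygen, and C6 is a terminal methylene end. C2-O4 rises to a double bond as well, which gives the aldehyde `c1cc([CH:2]=[O:4])co1`, where the former ring oxygen O4 is now a carbonyl oxygen and C2 is the carbonyl carbon, bearing its hydrogen and the furan ring. The four-membered ring is gone, and one molecule has become two.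

Counted from the reactant at its lowest located minimum: electronic energies, gas phase, geometries from B3LYP-D3(BJ)/def2-SVP throughout. -0.1 kcal/mol: by so much this step's barrier moves from B3LYP/def2-SVP, 45.9 kcal/mol, to B3LYP-D3(BJ)/def2-SVP, 45.8 kcal/mol. Among the 164 steps of its class computed alike the median move is -0.6 kcal/mol; between -1.1 kcal/mol and 0.0 kcal/mol lie eight of ten: this step lies inside that span. A next step of this class computed alike: its barrier at B3LYP/def2-SVP plus the class's median, give or take 0.6 kcal/mol, is what to expect at B3LYP-D3(BJ)/def2-SVP: it held in eight of ten or more of these steps. This step's own sum, 45.3 kcal/mol, misses its barrier at B3LYP-D3(BJ)/def2-SVP by 0.5 kcal/mol: within the allowance; taken as it is, the barrier at B3LYP/def2-SVP misses that at B3LYP-D3(BJ)/def2-SVP by 0.1 kcal/mol; this step is one of the 164 steps counted. On the same geometries the more reliable ωB97M-V/def2-TZVP gives this step a barrier of 52.9 kcal/mol.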